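In the dienophile `O=C/[CH:9]=[CH:6]/Cl`, C6 bears a chlorine atom and C9 bears a formyl group, and each of these two carbons also carries one hydrogen. This partner stays the same through all six members of the series. The other partner is a diene, drawn for the ethyl member as `CC[C:4]([CH:2]=[CH2:7])=[CH2:8]`. Its two ends, C7 and C8, are methylene carbons with no group on them. C2 carries one hydrogen and stands between C7 and C4, and C4 bears the group that varies. That group therefore sits next to C8, one of the two carbons that take up a new bond, and two atoms away from C7 along the chain.

The bonds that change are the same in every member, as the labelled reaction of the ethyl member shows: `CC[C:4]([CH:2]=[CH2:7])=[CH2:8].O=C/[CH:9]=[CH:6]/Cl>>CC[C:4]1=[CH:2][CH2:7][C@@H:6](Cl)[C@H:9](C=O)[CH2:8]1`. Two bonds form, C7-C6 and C8-C9, and the reacting atoms C7, C2, C4, C8, C9 and C6 form a ring of six atoms at the transition state. C2-C4 rises to a double bond. C7-C2 drops to a single bond, C4-C8 drops to a single bond, and C6-C9 drops to a single bond. No bond breaks outright. The product of the ethyl member, `CC[C:4]1=[CH:2][CH2:7][C@@H:6](Cl)[C@H:9](C=O)[CH2:8]1`, is a cyclohexene with its double bond between C2 and C4. In that ring C8 stands between C4 and C9, and C7 stands between C2 and C6. The varied group stays on C4 throughout, and the chlorine atom and the formyl group end up on neighbouring ring carbons.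

What differs from member to member is the group on C4, and the drawn structures sort these groups by the atom that is bonded to C4. Three members attach it through carbon. In the ethyl group this carbon is a methylene joined to a methyl group. In the cyclopropyl member, `C=CC(=C)C1CC1`, it belongs to a ring of three carbons. In the trifluoromethyl member, `C=CC(=C)C(F)(F)F`, it carries three fluorine atoms. Two members attach the group through oxygen: the methoxy member, `C=CC(=C)OC`, has a methyl group on that oxygen, and the acetoxy member, `C=CC(=C)OC(C)=O`, has an acetyl group there. One member attaches it through sulfur: in the methylsulfonyl member, `C=CC(=C)S(C)(=O)=O`, the sulfur atom carries two oxygen atoms and a methyl group. The change thus lies on a carbon of the diene that takes up no new bond itself, directly beside one carbon that does.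

Three questions are open. How high is the barrier in each member? How far have the two new bonds come at the saddle point? And which other quantity changes from member to member along with the barrier?

The barriers come now. Barriers are counted from the separated molecules; unless something else is named they are given in electronic energy, in the gas phase, at ωB97M-V/def2-TZVP//B3LYP-D3(BJ)/def2-SVP. Each member's transition state is the exo one; the endo paths are not compared here. For one pair with carbon and oxygen on C4, the barrier in electronic energy above the separated molecules at ωB97M-V/def2-TZVP//B3LYP-D3(BJ)/def2-SVP in the gas phase for the ethyl member, 18.2 kcal/mol, is lower than that for the methoxy member, 21.1 kcal/mol. In a second such pair, the barrier in electronic energy above the separated molecules at ωB97M-V/def2-TZVP//B3LYP-D3(BJ)/def2-SVP in the gas phase for the acetoxy member, 17.4 kcal/mol, and that for the cyclopropyl member, 17.9 kcal/mol, are about the same. The group bonded through sulfur comes with a barrier of 16.5 kcal/mol in electronic energy above the separated molecules at ωB97M-V/def2-TZVP//B3LYP-D3(BJ)/def2-SVP in the gas phase for the methylsulfonyl member. The remaining group bonded through carbon comes with a barrier of 17.5 kcal/mol in electronic energy above the separated molecules at ωB97M-V/def2-TZVP//B3LYP-D3(BJ)/def2-SVP in the gas phase for the trifluoromethyl member. Over all the members, the calculation finds a range of 4.6 kcal/mol between the lowest and the highest value of the barrier in electronic energy above the separated molecules at ωB97M-V/def2-TZVP//B3LYP-D3(BJ)/def2-SVP in the gas phase in the series.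

The saddle point of each member can be described through its two forming bonds, C7-C6 and C8-C9, by their lengths and by their bond orders. The bond orders are of Wiberg's kind, in the IAO basis, at B3LYP-D3(BJ)/def2-SVP. Which of the two new bonds has come further? C7-C6 at the transition state of the ethyl member, 2.09 Å, is shorter than C8-C9, 2.49 Å, and C7-C6 is further along than C8-C9 at the transition state of the ethyl member. On the scale of bond orders, C7-C6 has covered 43% of the way to its product bond order at the transition state of the ethyl member, and C8-C9 has covered 26% of the way to its product bond order. With oxygen on C4, the optimised structure has the same two bonds in this relation: C8-C9 at the transition state of the methoxy member, 2.47 Å, is longer than C7-C6, 2.04 Å. At the transition state of the methoxy member, C7-C6 is further along than C8-C9. The group with the ring of three carbons gives a further case: C8-C9 at the transition state of the cyclopropyl member, 2.47 Å, is longer than C7-C6, 2.09 Å, and C7-C6 is further along than C8-C9 at the transition state of the cyclopropyl member. The three remaining saddle points have 2.10 Å for C7-C6 and 2.43 Å for C8-C9 at the transition state of the acetoxy member, 2.12 Å for C7-C6 and 2.44 Å for C8-C9 at the transition state of the methylsulfonyl member and 2.13 Å for C7-C6 and 2.41 Å for C8-C9 at the transition state of the trifluoromethyl member. Where on the path do these saddle points lie? In the calculation, the transition state is early in all six members.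

The last quantity compares the two sides of the reaction. Every member turns two separate molecules into one ring with two new carbon-carbon single bonds, and the drawn products differ only in the group on C4. Now the reaction energies. In the calculation, in rising order of the reaction energy in electronic energy between the separate, relaxed molecules of the two sides at ωB97M-V/def2-TZVP//B3LYP-D3(BJ)/def2-SVP in the gas phase: the methylsulfonyl member, -51.5 kcal/mol, and the acetoxy member, -50.6 kcal/mol, and the trifluoromethyl member, -50.5 kcal/mol, about the same; the cyclopropyl member, -48.5 kcal/mol, and the ethyl member, -48.2 kcal/mol, and the methoxy member, -47.7 kcal/mol, about the same. Does the reaction energy go along with the barrier here? Among the six members, in every pair that differs in both, the lower barrier in electronic energy above the separated molecules at ωB97M-V/def2-TZVP//B3LYP-D3(BJ)/def2-SVP in the gas phase goes with the lower reaction energy between the separate, relaxed molecules of the two sides; in two further pairs the barrier differs though the reaction energy does not.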